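`COC(=O)[C:3](C)=[N+:1]=[N-:6].CCOC(=O)C[C:5]#[CH:9]`

I start at the diazo carbon. C3 carries a methyl group and a methyl ester group, and N1 and N6 stand in a row beside it. The partner is an alkyne. C9 is its terminal carbon and keeps a hydrogen, while C5 carries a methylene group that leads on to an ethyl ester. I write the step out: `COC(=O)[C:3](C)=[N+:1]=[N-:6].CCOC(=O)C[C:5]#[CH:9]>>CCOC(=O)C[C:5]1=[CH:9][N:6]=[N:1][C@:3]1(C)C(=O)OC`. Two bonds form, C3-C5 and N6-C9. The new ring has five atoms: C3, C5, C9, N6 and N1. C5-C9 drops from a triple to a double bond, C3-N1 drops to a single bond, and C3 ends up with four single bonds.

As drawn, from left to right, this step is a 1,3-dipolar cycloaddition of a diazo compound to an alkyne.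

How hard should this be? The forecaster reasoned that the ester on C3 would make the dipole electron-poor and less reactive. It thought the methylene spacer would leave the triple bond essentially unactivated. Building a quaternary centre at C3 and disrupting the conjugation of that ester should cost energy. The forecaster concluded that the step would be sluggish. On the energy released, the forecaster reasoned that trading the triple bond and the diazo pi system for two single bonds would pay. It expected the lost carbonyl conjugation at C3 to temper that gain and leave the step moderately downhill.

Now I need numbers, and I fix the convention first. The setting, unless another is named: electronic energy, ωB97M-V/def2-TZVP//B3LYP-D3(BJ)/def2-SVP, the gas phase, with a barrier measured from the separated molecules. The calculation gives a barrier that comes to 14.6 kcal/mol in electronic energy above the separated molecules at ωB97M-V/def2-TZVP//B3LYP-D3(BJ)/def2-SVP in the gas phase. The blind forecast of 20.0 kcal/mol for the barrier in electronic energy above the separated molecules at ωB97M-V/def2-TZVP//B3LYP-D3(BJ)/def2-SVP in the gas phase came out 5.4 kcal/mol too high.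

That bare electronic energy is only my starting point. Zero-point energy is the vibrational energy that a molecule keeps even at absolute zero. With that term in place I have a barrier that comes to 16.0 kcal/mol in electronic energy with zero-point energy above the separated molecules at ωB97M-V/def2-TZVP//B3LYP-D3(BJ)/def2-SVP in the gas phase. Enthalpy comes next, with a barrier that comes to 15.2 kcal/mol in enthalpy above the separated molecules at ωB97M-V/def2-TZVP//B3LYP-D3(BJ)/def2-SVP in the gas phase. Then I turn to free energy and get a barrier that comes to 31.0 kcal/mol in free energy (harmonic, 1 atm) above the separated molecules at ωB97M-V/def2-TZVP//B3LYP-D3(BJ)/def2-SVP in the gas phase. Treating the low modes after Grimme brings a barrier that comes to 31.0 kcal/mol in free energy (low modes after Grimme, 1 atm) above the separated molecules at ωB97M-V/def2-TZVP//B3LYP-D3(BJ)/def2-SVP in the gas phase. I change the standard state and arrive at a barrier that comes to 29.1 kcal/mol in free energy (harmonic, 1 M) above the separated molecules at ωB97M-V/def2-TZVP//B3LYP-D3(BJ)/def2-SVP in the gas phase. With both choices made, I hold a barrier that comes to 29.1 kcal/mol in free energy (low modes after Grimme, 1 M) above the separated molecules at ωB97M-V/def2-TZVP//B3LYP-D3(BJ)/def2-SVP in the gas phase.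

Now I keep the geometries and vary the method. With the saddle point and the minima on both sides kept as optimised at B3LYP-D3(BJ)/def2-SVP, the barrier in electronic energy above the separated molecules in the gas phase comes to 9.0 kcal/mol at B3LYP-D3(BJ)/def2-SVP, 14.3 kcal/mol at B3LYP-D3(BJ)/def2-TZVP, 12.3 kcal/mol at M06-2X/6-31G(d), 13.1 kcal/mol at ωB97X-D/def2-SVP and 14.6 kcal/mol at ωB97M-V/def2-TZVP. I measure each against the geometry's own level. For the triple-zeta basis, from B3LYP-D3(BJ)/def2-SVP to B3LYP-D3(BJ)/def2-TZVP//B3LYP-D3(BJ)/def2-SVP the barrier, counted from the separated molecules, rises by 5.3 kcal/mol; both barriers are in electronic energy in the gas phase. Taking the next method, from B3LYP-D3(BJ)/def2-SVP to M06-2X/6-31G(d)//B3LYP-D3(BJ)/def2-SVP the barrier, counted from the separated molecules, rises by 3.3 kcal/mol; both barriers are in electronic energy in the gas phase. For the last comparison, from B3LYP-D3(BJ)/def2-SVP to ωB97X-D/def2-SVP//B3LYP-D3(BJ)/def2-SVP the barrier, counted from the separated molecules, rises by 4.1 kcal/mol; both barriers are in electronic energy in the gas phase.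

Last, I surround the molecules with a continuum. The barrier, counted from the separated molecules, rises by 2.0 kcal/mol on the way from the gas phase into a conductor-like polarizable continuum model of toluene, at B3LYP-D3(BJ)/def2-SVP, in electronic energy, and the barrier, counted from the separated molecules, rises by 2.3 kcal/mol on the way from the gas phase into the SMD (solvation model based on density) continuum model of toluene, at B3LYP-D3(BJ)/def2-SVP, in electronic energy. I try the second medium: the barrier, counted from the separated molecules, rises by 3.6 kcal/mol on the way from the gas phase into a conductor-like polarizable continuum model of acetonitrile, at B3LYP-D3(BJ)/def2-SVP, in electronic energy, and the barrier, counted from the separated molecules, rises by 3.2 kcal/mol on the way from the gas phase into the SMD (solvation model based on density) continuum model of acetonitrile, at B3LYP-D3(BJ)/def2-SVP, in electronic energy.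

Where does the step lead? The path ends with a -44.0 kcal/mol reaction energy in electronic energy between the minima at the two ends of the path at ωB97M-V/def2-TZVP//B3LYP-D3(BJ)/def2-SVP in the gas phase. The geometry's own level shows a -39.1 kcal/mol reaction energy in electronic energy between the minima at the two ends of the path at B3LYP-D3(BJ)/def2-SVP in the gas phase. I also get a -52.6 kcal/mol reaction energy in electronic energy between the separate, relaxed molecules of the two sides at ωB97M-V/def2-TZVP//B3LYP-D3(BJ)/def2-SVP in the gas phase. The blind forecast of -28.0 kcal/mol for the reaction energy in electronic energy between the separate, relaxed molecules of the two sides at ωB97M-V/def2-TZVP//B3LYP-D3(BJ)/def2-SVP in the gas phase came out 24.6 kcal/mol too high.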